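What happens to these two molecules, and how high is the barrier between them?

Start with what sits on the reacting atoms, as drawn: `CC[C:7]#[N+:9][O-:5].O=C1C=CC(=O)[CH:1]=[C:6]1Cl>>CC[C:7]1=[N:9][O:5][C@@H:1]2C(=O)C=CC(=O)[C@:6]12Cl`. As drawn, from left to right, this step is a 1,3-dipolar cycloaddition of a nitrile oxide to an alkene.

The nitrile oxide is `CC[C:7]#[N+:9][O-:5]`. Its carbon C7 bears an ethyl group and is triply bonded to N9, which carries a formal positive charge. N9 in turn holds O5, which carries a formal negative charge, so C7 and O5 are the two ends of this short chain.

The alkene is `O=C1C=CC(=O)[C:6](Cl)=[CH:1]1`, a six-membered carbon ring with two carbonyl groups and two ring double bonds. The one that reacts joins C1 and C6. C1 bears a hydrogen and C6 bears a chlorine, and each of the two stands next to a carbonyl carbon of its own. The other ring double bond joins two unlabelled carbons and is drawn the same on both sides of the arrow, as are both carbonyl groups and the ethyl group.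

Two bonds form in this step. C7-C6 joins the carbon with the ethyl group to the carbon with the chlorine, and O5-C1 joins the oxygen to the carbon with the hydrogen. In the same step, C6-C1 drops to a single bond and C7-N9 drops to a double bond.

The product is `CC[C:7]1=[N:9][O:5][C@@H:1]2C(=O)C=CC(=O)[C@:6]12Cl`, and the formal charges on N9 and O5 are gone from it. A new ring closes through C7, N9, O5, C1 and C6, and it shares the C6-C1 bond with the six-membered carbon ring. C1 now bears O5 and keeps its hydrogen, while C6 now bears C7 and keeps its chlorine.

B3LYP-D3(BJ)/def2-SVP for energies, geometries and harmonic frequencies alike, ideal gases at 298.15 K and 1 atm each; in this class two molecules meet at the saddle point, and barriers count from the separated molecules. From electronic to Gibbs free energy a barrier adds three changes: zero-point energy, thermal enthalpy, and entropy times minus the temperature. In electronic energy 4.5 kcal/mol, in free energy 18.9 kcal/mol: this reaction's correction comes to +14.4 kcal/mol. The entropy term alone comes to +14.2 kcal/mol: at the saddle point two molecules move as one unit, and free motion has turned into vibration. In the 1,460 reactions counted for this class the median correction is +13.2 kcal/mol, four in five from +11.6 kcal/mol to +14.5 kcal/mol; here it lies inside that range. What to try on a further reaction of the class: add 13.2 kcal/mol, allow a margin of 1.6 kcal/mol; at least four cases in five stayed inside that. 4.5 kcal/mol plus 13.2 kcal/mol makes 17.7 kcal/mol; computed: 18.9 kcal/mol; the gap, 1.2 kcal/mol, lies inside the margin.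

How often such an estimate holds was counted on some computed cases of the class; for further cases it may hold less often.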